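`Clc1ccc([C@@H:6]2[CH:4]=[CH:5][CH2:1][N:8]=[N:7]2)cc1`

Bonds to track, C6-N7 and C1-N8, in this step: `Clc1ccc([C@@H:6]2[CH:4]=[CH:5][CH2:1][N:8]=[N:7]2)cc1>>Clc1ccc(/[CH:6]=[CH:4]/[CH:5]=[CH2:1])cc1.[N:8]#[N:7]`. As drawn, from left to right, this step is a retro-Diels-Alder loss of dinitrogen from a 3,6-dihydropyridazine to a diene.

Notes on the drawing. The reactant side is a single molecule, a six-membered ring with the atoms C6, C4, C5, C1, N8 and N7 in that order. As drawn, the ring has two double bonds: C4-C5 between carbons and N8-N7 between the nitrogens. The product side has two molecules. One is dinitrogen, made of N8 and N7 alone. The other is an open chain of four carbons, C6, C4, C5 and C1, with a para-chlorophenyl group on C6. Two bonds break: C6-N7 is lost and C1-N8 is lost. No new bond joins atoms that were apart in the reactant. C6-C4 rises to a double bond, C5-C1 rises to a double bond, and C4-C5 drops to a single bond. N8-N7 is drawn double in the ring and triple in dinitrogen. C6 carries one hydrogen and the para-chlorophenyl group, and it is the drawn stereocentre of the reactant. C1 carries two hydrogens and is the methylene end of the chain. C6-C4 is drawn trans in the product, with the aryl group on C6 opposite C5 on C4.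

Electronic energies in the gas phase are used throughout; a reaction energy is the difference between the separate, relaxed molecules of the two sides; only the level of the energy changes: the geometries are those of B3LYP-D3(BJ)/def2-SVP. The reaction energy of this step is -37.9 kcal/mol at B3LYP-D3(BJ)/def2-SVP, -44.0 kcal/mol at B3LYP-D3(BJ)/def2-TZVP; that is a shift of -6.1 kcal/mol. Over 345 counted steps of this class, the median shift is -6.1 kcal/mol, with eight of ten between -6.6 kcal/mol and -5.5 kcal/mol; this step, one of those counted, lies inside that span. Given a further step of the class, the class's rule gives its reaction energy at B3LYP-D3(BJ)/def2-TZVP as the one at B3LYP-D3(BJ)/def2-SVP less 6.1 kcal/mol, with a margin of 0.6 kcal/mol, that span's farthest reach from its median; the margin is on the shift between the two levels alone, not on how accurate either level is. Worked on this step, -37.9 kcal/mol less 6.1 kcal/mol makes -44.0 kcal/mol: the value at B3LYP-D3(BJ)/def2-TZVP, to the tenth.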